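Start with what the forecaster could see, and what it could not. It had the structures, the list of bonds that change, the level and the medium, and it had no number from the calculation. Put yourself in its place, with two molecules on the page. In the drawing, partner A is `[CH2:3]=[CH:8][C:7](=[CH2:2])OC`, which bears C2, C3, C7 and C8, and partner B is `O=C1C=CC(=O)[C:9](Br)=[CH:4]1`, which bears C4 and C9.

What do you see? Partner A is an open chain running C2, C7, C8, C3, with double bonds C7-C2 and C3-C8 at its two ends and a methoxy group on C7. Partner B is a six-membered ring with two carbonyl groups, and its double bond between C4 and C9 carries bromine on C9. What has to happen? C3-C4 forms and C2-C9 forms, and these two new bonds close a ring of six atoms. C8-C7 rises to a double bond, while C3-C8, C7-C2 and C4-C9 drop to single bonds.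

What did the forecaster make of this? The forecaster reasoned that the methoxy group would push electron density onto C2. The forecaster judged, probably mistakenly, that the carbonyl groups and the bromine would make C9 the preferred site of attack; in a bromoquinone the bromine usually steers a diene's nucleophilic end to the neighbouring unsubstituted carbon, here C4. The forecaster expected C2-C9 to be the shorter forming bond at the transition state, and C3-C4 would be clearly longer. The two partners should be well matched, so the barrier should be low. With both forming bonds still long, the transition state should lie early on the path.

Now to the calculation. The path runs in one stage. How high is the climb? First the terms: unless something else is named, an energy here is an enthalpy at ωB97M-V/def2-TZVP on geometries from B3LYP-D3(BJ)/def2-SVP in the gas phase, and a barrier is counted from the separated molecules. The calculation gives a barrier of 15.2 kcal/mol in enthalpy above the separated molecules at ωB97M-V/def2-TZVP//B3LYP-D3(BJ)/def2-SVP in the gas phase. The blind forecast of 11.0 kcal/mol for the barrier in enthalpy above the separated molecules at ωB97M-V/def2-TZVP//B3LYP-D3(BJ)/def2-SVP in the gas phase came out 4.2 kcal/mol too low. And the whole step? Here you get a -43.2 kcal/mol reaction energy in enthalpy between the separate, relaxed molecules of the two sides at ωB97M-V/def2-TZVP//B3LYP-D3(BJ)/def2-SVP in the gas phase.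

Next, go to the transition state and put a ruler on the two forming bonds. The optimised structure has C3-C4 measuring 2.14 Å at the transition state. The forecast of 2.62 Å for C3-C4 came out 0.48 Å too long. The second new bond shows C2-C9 measuring 2.25 Å. The forecast of 2.22 Å for C2-C9 came out 0.03 Å too short, which counts as a hit. For scale, turn to the product end of the path, which has C3-C4 measuring 1.55 Å at the product end of the path and C2-C9 measuring 1.52 Å.

How far have the bonds come? You need one convention for that: the bond orders are of Wiberg's kind, in the IAO basis and the charges are IAO charges, at B3LYP-D3(BJ)/def2-SVP. Back at the transition state, the forming bonds show a bond order of 0.41 for C3-C4 at the transition state and a bond order of 0.35 for C2-C9. Along the chain of partner A you find a bond order of 1.33 for C8-C7, a bond order of 1.45 for C3-C8 and a bond order of 1.39 for C7-C2. In the ring of partner B there is a bond order of 1.36 for C4-C9.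

Which pair of orbitals lies closer? The gap from the HOMO of partner A to the LUMO of partner B at B3LYP-D3(BJ)/def2-SVP, 2.2 eV, is smaller than the gap from the HOMO of partner B to the LUMO of partner A at B3LYP-D3(BJ)/def2-SVP, 7.0 eV. How much charge has crossed between the partners? Partner A has given up 0.23 e of charge at the transition state, and partner B has taken up 0.23 e of charge at the transition state.

How even is the bond making? The computed structure has a synchronicity of 0.90 at the transition state. And where does that leave each new bond? C3-C4 has made 42% of its change in bond order at the transition state, and C2-C9 has made 34% of its change in bond order. On average the two forming bonds stand at 38% of their change in bond order. The blind forecast that the transition state would be early holds: the saddle point is early.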